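`C[C:3](C)=[N+:2]=[N-:6].C[C:8]([N+](=O)[O-])=[CH2:5]`

Let us start with the bonds. Two new bonds appear between the partners: C3-C8 forms and N6-C5 forms. We have `C[C:3](C)=[N+:2]=[N-:6]` on the left of the board and `C[C:8]([N+](=O)[O-])=[CH2:5]` on the right, and the product is `C[C:3]1(C)[N:2]=[N:6][CH2:5][C@@:8]1(C)[N+](=O)[O-]`. In the drawn structures C3-N2 drops to a single bond and C8-C5 drops to a single bond. At the saddle point the reacting atoms C3, N2, N6, C5 and C8 form a ring of five atoms.

Now somebody asks us for the barrier. Which barrier do we mean? In which kind of energy, and counted from where? We fix a convention before we write anything down: the level is ωB97M-V/def2-TZVP//B3LYP-D3(BJ)/def2-SVP in the gas phase and the energies are given in electronic energy, unless something else is named; a barrier is counted from the separated molecules.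

With that convention, the saddle point stands at a barrier of 6.7 kcal/mol in electronic energy above the separated molecules at ωB97M-V/def2-TZVP//B3LYP-D3(BJ)/def2-SVP in the gas phase. We now change what we count as energy and keep everything else as it is. With the vibrational ground level included we get a barrier of 8.6 kcal/mol in electronic energy with zero-point energy above the separated molecules at ωB97M-V/def2-TZVP//B3LYP-D3(BJ)/def2-SVP in the gas phase. The thermal step comes next, and we write a barrier of 7.6 kcal/mol in enthalpy above the separated molecules at ωB97M-V/def2-TZVP//B3LYP-D3(BJ)/def2-SVP in the gas phase.

Then the free energy. The free energy of activation is the difference in free energy between the transition state and the chosen starting point, and it is the quantity that enters the rate constant. For our pair the calculation gives a barrier of 22.4 kcal/mol in free energy (harmonic, 1 atm) above the separated molecules at ωB97M-V/def2-TZVP//B3LYP-D3(BJ)/def2-SVP in the gas phase. How does the treatment of the low modes show up? We find a barrier of 22.4 kcal/mol in free energy (low modes after Grimme, 1 atm) above the separated molecules at ωB97M-V/def2-TZVP//B3LYP-D3(BJ)/def2-SVP in the gas phase. What about the standard state? Here we note a barrier of 20.5 kcal/mol in free energy (harmonic, 1 M) above the separated molecules at ωB97M-V/def2-TZVP//B3LYP-D3(BJ)/def2-SVP in the gas phase.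

Now the other question on the board: where does the count begin? With the other starting point the electronic climb comes out as a barrier of 13.5 kcal/mol in electronic energy above the complex of the two partners at ωB97M-V/def2-TZVP//B3LYP-D3(BJ)/def2-SVP in the gas phase. The corresponding entry for the free energy is a barrier of 16.4 kcal/mol in free energy (harmonic, 1 atm) above the complex of the two partners at ωB97M-V/def2-TZVP//B3LYP-D3(BJ)/def2-SVP in the gas phase. How far apart do the two zeros lie at the level of the geometry? There, counted from the complex of the two partners the barrier in electronic energy at B3LYP-D3(BJ)/def2-SVP in the gas phase is 10.3 kcal/mol higher than counted from the separated molecules. The depth of the complex is no sharp number here: in a double-zeta basis close partners borrow each other's basis functions, and that lowers both the complex and the transition state by a few kcal/mol against the separated molecules.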